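`C[Si](C)(C)[C:4](=[CH2:5])[CH2:1][Se@@:8](C)=[O:3]>>C[Si](C)(C)[C:4]([CH2:5][O:3][Se:8]C)=[CH2:1]`

`C[Se@@:8]([CH2:1][C:4](c1ncco1)=[CH2:5])=[O:3]>>C[Se:8][O:3][CH2:5][C:4](c1ncco1)=[CH2:1]`

Read from left to right, both reactions drawn here are of one class: each is a [2,3]-sigmatropic rearrangement of an allylic sulfoxide or selenoxide (the Mislow-Evans type).

What stays the same in both reactions is the allylic selenoxide core: the selenium Se8 carries a methyl group and the oxygen O3, and it is bound to the methylene carbon C1 of an allyl chain. C1 is joined to C4, and C4 is double-bonded to the terminal methylene carbon C5. In the trimethylsilyl member and the oxazol-2-yl member alike, C5-O3 forms and C1-Se8 breaks in the same step. C1-C4 rises to a double bond, while C4-C5 and Se8-O3 each drop to a single bond. At the transition state, C1, C4, C5, O3 and Se8 form a ring of five reacting atoms. The one group that is changed sits on C4, an atom that neither gains nor loses a bond as drawn, and next to both C5, which gains one, and C1, which loses one. In the trimethylsilyl member, C4 bears a silicon atom with three methyl groups. In the oxazol-2-yl member, it bears a five-membered ring of three carbons, one nitrogen and one oxygen, attached through the carbon between nitrogen and oxygen. Each product keeps that group on C4, has C1 as its terminal methylene carbon, and carries a chain from C5 through O3 to Se8, which keeps its methyl group.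

Which barrier is the lower is said only for gaps over 1.0 kcal/mol; the level and the medium stay the same throughout: B3LYP-D3(BJ)/def2-SVP, in the gas phase; the zero of both barriers is the reactant at its lowest located minimum; both kinds of energy are computed on one set of geometries, optimised at B3LYP-D3(BJ)/def2-SVP, with the harmonic frequencies from there; the free energies are for 298.15 K, each molecule taken as an ideal gas at 1 atm. The trimethylsilyl member's barrier stands at 13.0 kcal/mol and the oxazol-2-yl member's at 9.2 kcal/mol in electronic energy: the two lie 3.8 kcal/mol apart, and the oxazol-2-yl member has the lower barrier. In free energy one finds a barrier of 11.8 kcal/mol for the trimethylsilyl member and of 9.9 kcal/mol for the oxazol-2-yl member: the two lie 1.9 kcal/mol apart, and the oxazol-2-yl member has the lower barrier. Between electronic energy and free energy the two barriers move by -1.2 kcal/mol (the trimethylsilyl member) and +0.7 kcal/mol (the oxazol-2-yl member); the oxazol-2-yl member's barrier less the trimethylsilyl member's makes a gap of -3.8 kcal/mol before the change and of -1.9 kcal/mol after, a move of 1.9 kcal/mol. Taking the counted pairs of the class together, 155 pairs of 130 reactions, a single barrier moves by a median of 0.3 kcal/mol, the gap of a pair by a median of 0.4 kcal/mol, signs left aside; eight of ten gaps stay within 1.0 kcal/mol; where the gap is called in electronic energy, in 99 pairs, the order holds in free energy in 86, turns in none and is too close to call in 13; the class's count takes in this pair too. As for a further pair of this class, the estimate of the gap in free energy is the gap in electronic energy, to within 1.0 kcal/mol in eight cases of ten; a barrier by itself moves by 0.3 kcal/mol in the median, no further than a gap (0.4 kcal/mol); these numbers leave aside how near the harmonic treatment comes to the truth. For this pair the gap's move is 1.9 kcal/mol: beyond the 1.0 kcal/mol that covers eight cases of ten; the pair's order holds: the oxazol-2-yl member has the lower barrier in electronic energy and in free energy.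

How often such an estimate holds was counted on some computed cases of the class; for further cases it may hold less often.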